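`[N-:7]=[N+:2]=[O:9].CCOC(=O)/[CH:1]=[CH:3]/C`

O9-C1 and N7-C3 are the two bonds you have to make in `[N-:7]=[N+:2]=[O:9].CCOC(=O)/[CH:1]=[CH:3]/C>>CCOC(=O)[C@H:1]1[O:9][N:2]=[N:7][C@@H:3]1C`. As drawn, from left to right, this step is a 1,3-dipolar cycloaddition of nitrous oxide to an alkene. What are the two molecules? Nitrous oxide is drawn as a chain of three atoms, N7, N2 and O9, with N2 in the middle carrying the positive charge and N7 at one end carrying the negative charge. The alkene is ethyl crotonate, with a trans double bond between C1 and C3. C1 carries the ethyl ester group and one hydrogen; C3 carries a methyl group and one hydrogen. And what gives way? O9-N2 drops to a single bond, and C1-C3 drops to a single bond. What do you get? A five-membered ring of C1, O9, N2, N7 and C3, with both formal charges gone. C1 now bears O9 beside its ester group, C3 bears N7 beside its methyl group, and both carbons are stereocentres as drawn. Electronic energies in the gas phase, barriers from the separated molecules; both levels on geometries from B3LYP-D3(BJ)/def2-SVP. This step's barrier reads 24.8 kcal/mol at B3LYP-D3(BJ)/def2-SVP and 29.9 kcal/mol at ωB97M-V/def2-TZVP, a move by +5.1 kcal/mol. Over 79 steps of the class, computed alike, that change has a median of +4.9 kcal/mol; its middle eight tenths run from +3.8 kcal/mol to +5.8 kcal/mol: this step lies inside that span. What carries over to a next step computed alike is the barrier at B3LYP-D3(BJ)/def2-SVP plus the class's median, with an allowance of 1.1 kcal/mol, as an estimate of the barrier at ωB97M-V/def2-TZVP: it held in eight of ten or more of these steps. Left as it stands, this step's 24.8 kcal/mol at B3LYP-D3(BJ)/def2-SVP lies 5.1 kcal/mol from its barrier at ωB97M-V/def2-TZVP; adding the median gives 29.7 kcal/mol and leaves 0.2 kcal/mol: within the allowance. This step is one of the 79 steps counted.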